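The trifluoromethyl member is `FC(F)(F)[C:7]([O:8][CH2:9][CH:3]=[CH2:4])=[S:2]>>FC(F)(F)[C:7](=[O:8])[S:2][CH2:4][CH:3]=[CH2:9]`, and the tert-butyl member is `CC(C)(C)[C:7]([O:8][CH2:9][CH:3]=[CH2:4])=[S:2]>>CC(C)(C)[C:7](=[O:8])[S:2][CH2:4][CH:3]=[CH2:9]`. The two reactions shown share their class: either one, taken from left to right as drawn, is a [3,3] rearrangement of an O-allylic thiono compound to the S-allylic thiolo compound, drawn as one step. Each member has one molecule on the left-hand side and one isomer of it on the right-hand side, and the same six labelled atoms, C7, S2, O8, C9, C3 and C4, take part in each. On the left-hand side, C7 bears S2 and O8, and O8 bears an allyl chain running from C9 through C3 to the terminal carbon C4. On the right-hand side, S2 bears the allyl chain, attached through C4, and C9 is the terminal carbon. The new bond is S2-C4, and O8-C9 is lost. S2-C7 drops to a single bond and C7-O8 rises to a double bond, while C3-C4 drops to a single bond and C9-C3 rises to a double bond. The two reactions differ in one group: the trifluoromethyl member has a trifluoromethyl group where the tert-butyl member has a tert-butyl group. On both sides of each reaction, this group sits directly on C7, an atom whose bonds to S2 and O8 change. The four reaction energies are electronic energies, computed at B3LYP-D3(BJ)/def2-SVP; right-hand side less left-hand side, taken between the reactant and the product, each at its lowest located minimum: that is either member's reaction energy; a difference of 1.0 kcal/mol or less is too close to call; above that, the lower reaction energy is the more negative or less positive one; the structures of reactants and products were optimised once, in the gas phase, and both media use them. The trifluoromethyl member's reaction energy in the gas phase amounts to -11.4 kcal/mol, the tert-butyl member's to -12.3 kcal/mol: too close to call, the difference being 0.9 kcal/mol. Taken in a conductor-like polarizable continuum model of acetonitrile, the reaction energy is -11.5 kcal/mol in the trifluoromethyl member's case and -12.7 kcal/mol in the tert-butyl member's, so that the tert-butyl member lies 1.2 kcal/mol lower. Run the tert-butyl member's reaction forwards and the trifluoromethyl member's backwards, on paper: the energy of that exchange is the tert-butyl member's reaction energy less the trifluoromethyl member's. Putting the conductor-like model of acetonitrile in place of the gas phase shifts the trifluoromethyl member's reaction energy by -0.1 kcal/mol and the tert-butyl member's by -0.4 kcal/mol; the difference between the two changes by 0.3 kcal/mol, from -0.9 kcal/mol to -1.2 kcal/mol. From 121 reactions of this class 143 pairs were formed and counted: the median shift of a reaction energy is 0.4 kcal/mol in size, the median change of a difference 0.3 kcal/mol; eight in ten differences change by 0.6 kcal/mol or less; a lower member can be named in the gas phase in 64 pairs: in the conductor-like model of acetonitrile the same member is lower in 52, the other in none, and the call is too close in 12; this pair is one of the pairs counted for the class. Looking ahead to the next pair of this class, take the difference in the conductor-like model of acetonitrile to be its value in the gas phase: within 0.6 kcal/mol of that value eight times out of ten; the lower member stays the lower in 52 of 64 pairs that can be ranked; one reaction energy alone shifts by 0.4 kcal/mol in the median, more than the 0.3 kcal/mol of a difference but short of double; agreement between the two settings is counted; the accuracy of the continuum model is a separate matter. In this pair the difference changes by 0.3 kcal/mol, within the rule's 0.6 kcal/mol; the call is too close in the gas phase; in the conductor-like model of acetonitrile the lower reaction energy belongs to the tert-butyl member.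

How often such an estimate holds was counted on some computed cases of the class; for further cases it may hold less often.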